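Somebody reading this step blind has the two structures, the bonds that change, the level and the medium, and no number from the calculation. The drawing is all there is to work from: `Br[C:2]([CH:3]=[CH2:6])=[CH2:9].c1coc([CH:7]=[O:5])n1>>Br[C:2]1=[CH:3][CH2:6][O:5][C@@H:7](c2ncco2)[CH2:9]1`. The step drawn here, read from left to right, is a hetero-Diels-Alder reaction of a diene with a heterodienophile. Partner A is `[CH2:6]=[CH:3][C:2](=[CH2:9])Br`, which bears C2, C3, C6 and C9, and partner B is `[O:5]=[CH:7]c1ncco1`, which bears O5 and C7.

Start with what the drawing shows. C9-C7 forms between two carbons, and C6-O5 forms between the other end of the diene and the carbonyl oxygen. C2-C3 rises to a double bond, C9-C2 and C3-C6 drop to single bonds, and C7-O5 drops to a single bond. The bromine stays on C2 and the oxazole ring stays on C7. The product ring counts six atoms: C2, C3, C6, O5, C7 and C9.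

The forecaster reasoned that the aldehyde carbonyl would be a poor match for partner A when no catalyst is present. The forecaster argued that the oxazole ring would bring only mild activation to the carbonyl. It judged that the bromine on C2 would do little for the diene. The forecaster expected a harder climb than an all-carbon partner would need.

For the two new bonds, the forecaster pictured the carbonyl carbon C7 as the electrophilic centre. It thought the bromine on C2 would leave the charge at C9 undisturbed, and it thought C6 would be less polarized toward oxygen. It expected C9-C7 to be the shorter of the two at the transition state. It reasoned that oxygen would be a poor nucleophile toward the diene end and that the carbonyl would be a short, stiff partner, so C6-O5 should stay the longer bond. The forecaster concluded that such a climb and a mild release of energy would put the transition state centrally on the path.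

Now the height of the climb. Unless something else is named, an energy here is an electronic energy at ωB97M-V/def2-TZVP on geometries from B3LYP-D3(BJ)/def2-SVP in the gas phase and a barrier is counted from the separated molecules. Several methods can be laid over the same optimised structures. With the saddle point and the minima on both sides kept as optimised at B3LYP-D3(BJ)/def2-SVP, the barrier in electronic energy above the separated molecules in the gas phase comes to 16.7 kcal/mol at B3LYP-D3(BJ)/def2-SVP, 25.3 kcal/mol at B3LYP/6-31G(d), 21.7 kcal/mol at M06-2X/def2-TZVP, 23.5 kcal/mol at ωB97X-D/def2-TZVP and 21.7 kcal/mol at ωB97M-V/def2-TZVP. The blind forecast of 27.0 kcal/mol for the barrier in electronic energy above the separated molecules at ωB97M-V/def2-TZVP//B3LYP-D3(BJ)/def2-SVP in the gas phase was 5.3 kcal/mol too high.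

Next come the orbitals across the two molecules, taken pair by pair. The gap from the HOMO of partner A to the LUMO of partner B at B3LYP-D3(BJ)/def2-SVP, 4.4 eV, is smaller than the gap from the HOMO of partner B to the LUMO of partner A at B3LYP-D3(BJ)/def2-SVP, 6.3 eV.

Then the geometry of the saddle point, starting with the carbon-carbon contact. The optimised structure has C9-C7 measuring 2.08 Å at the transition state. The forecast of 2.10 Å for C9-C7 was 0.02 Å too long, which counts as a hit. At the oxygen end of the new ring, the same structure has C6-O5 measuring 1.98 Å. The forecast of 2.50 Å for C6-O5 was 0.52 Å too long. The guess that C9-C7 would be the shorter of the two at the transition state did not hold. In the finished ring the two new bonds come to C9-C7 measuring 1.54 Å at the product end of the path and C6-O5 measuring 1.41 Å.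

Distances tell only part of the story, so the bond orders are worth reading too. The charges are IAO charges and the bond orders are of Wiberg's kind, in the IAO basis, at B3LYP-D3(BJ)/def2-SVP. The two new contacts carry a C9-C7 bond order of 0.44 at the transition state and a C6-O5 bond order of 0.38. The carbon chain of partner A shows a C2-C3 bond order of 1.40, a C9-C2 bond order of 1.39 and a C3-C6 bond order of 1.45. The carbonyl of partner B shows a C7-O5 bond order of 1.42.

How far have the new bonds come? C9-C7 has covered 45% of the way to its product bond order, and C6-O5 has covered 39% of the way to its product bond order. The two forming bonds have made 42% of their change in bond order on average. The calculation also assigns the step a synchronicity of 0.93 at the transition state. Charge crosses between the two molecules as well. Partner A has given up 0.22 e of charge at the transition state, and partner B has taken up 0.22 e of charge at the transition state. Along the path the bonds change in one stage. On where the saddle point sits along the path, the blind forecast that the transition state would be central holds: the saddle point is central.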